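How high is the barrier for `c1ccc(O/[CH:5]=[CH:9]\[CH2:1][N:7]=[N+:4]=[N-:6])cc1>>c1ccc(O[C@@H:5]([N:6]=[N+:4]=[N-:7])[CH:9]=[CH2:1])cc1`, and is it one number or several?

Let us start with the bonds that have to change: N6-C5 forms and N7-C1 breaks. Now read the labels along the drawing. In the reactant, the azide chain runs N6, N4, N7, with N7 joined to the methylene carbon C1. C1 is joined to C9, C9 is double-bonded to C5, and C5 carries the oxygen of the phenoxy group. In the product, the nitrogen N6, an end atom of the chain in the reactant, is joined to C5, and N7 is the free end of the azide. The carbon chain changes as well: C9-C5 drops to a single bond, and C1-C9 rises to a double bond.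

The step drawn here, read from left to right, is a [3,3]-sigmatropic shift of an allylic azide (Winstein rearrangement).

The structures tell us which atoms are involved, and they leave three questions open. How high is the saddle point? From which starting point is that height counted? And what becomes of the number when the same geometries are treated at other levels? One saddle point can carry several numbers, and each is correct once you say how it was counted.

Before any energy, we fix the setting. The setting, unless another is named: electronic energy, ωB97M-V/def2-TZVP//B3LYP-D3(BJ)/def2-SVP, the gas phase, with a barrier measured from the reactant at its lowest located minimum. Counted in this way, the calculation gives a barrier of 25.9 kcal/mol in electronic energy above the reactant at its lowest located minimum at ωB97M-V/def2-TZVP//B3LYP-D3(BJ)/def2-SVP in the gas phase.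

Now the starting point of the count. The minimum at the reactant end of the path is a starting point of its own. The saddle point then has a barrier of 25.8 kcal/mol in electronic energy above the minimum at the reactant end of the path at ωB97M-V/def2-TZVP//B3LYP-D3(BJ)/def2-SVP in the gas phase.

Next, hold the geometries fixed and change only the level. The barrier in electronic energy above the reactant at its lowest located minimum in the gas phase, always with the saddle point and the minima on both sides as optimised at B3LYP-D3(BJ)/def2-SVP, comes to 23.0 kcal/mol at B3LYP-D3(BJ)/def2-SVP, 20.5 kcal/mol at B3LYP-D3(BJ)/6-31G(d), 26.3 kcal/mol at M06-2X/6-311+G(d,p), 26.3 kcal/mol at M06-2X/6-31G(d) and 25.9 kcal/mol at ωB97M-V/def2-TZVP.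

Each of these can be set against the geometry's own level. From B3LYP-D3(BJ)/def2-SVP to B3LYP-D3(BJ)/6-31G(d)//B3LYP-D3(BJ)/def2-SVP the barrier, counted from the reactant at its lowest located minimum, falls by 2.5 kcal/mol; both barriers are in electronic energy in the gas phase. Next, from B3LYP-D3(BJ)/def2-SVP to M06-2X/6-31G(d)//B3LYP-D3(BJ)/def2-SVP the barrier, counted from the reactant at its lowest located minimum, rises by 3.3 kcal/mol; both barriers are in electronic energy in the gas phase. Then, from B3LYP-D3(BJ)/def2-SVP to M06-2X/6-311+G(d,p)//B3LYP-D3(BJ)/def2-SVP the barrier, counted from the reactant at its lowest located minimum, rises by 3.3 kcal/mol; both barriers are in electronic energy in the gas phase.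

Where does the step lead? It leads to `[CH2:1]=[CH:9][C@H:5]([N:6]=[N+:4]=[N-:7])Oc1ccccc1`, with the azide on C5, beside the phenoxy oxygen, and the carbon chain ending in the double bond C1-C9.

The step has a 0.5 kcal/mol reaction energy in electronic energy between the minima at the two ends of the path at B3LYP-D3(BJ)/def2-SVP in the gas phase.

It also has a -1.0 kcal/mol reaction energy in electronic energy between the minima at the two ends of the path at ωB97M-V/def2-TZVP//B3LYP-D3(BJ)/def2-SVP in the gas phase.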